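`FC(F)(F)[C:7]1=[C:4](c2ccccc2Cl)[CH2:1][C:9](=[O:2])[CH2:5]1`

The trifluoromethyl group sits on C7 and the ortho-chlorophenyl group on C4, and these two carbons share the ring double bond; next to them stand the methylene carbons C5 and C1, and between those the carbonyl carbon C9 with its oxygen O2: `FC(F)(F)[C:7]1=[C:4](c2ccccc2Cl)[CH2:1][C:9](=[O:2])[CH2:5]1>>[O+:2]#[C-:9].FC(F)(F)[C:7]([C:4](c1ccccc1Cl)=[CH2:1])=[CH2:5]`. The step drawn here, read from left to right, is a cheletropic loss of carbon monoxide from a cyclic ketone to a diene.

The starting ketone is a five-membered ring of carbon atoms with two substituents. Going round it, C1 is bonded to C4, C4 to C7, C7 to C5, C5 to C9 and C9 back to C1. C1 and C5 each bear two hydrogens and no further group. C4 and C7 bear no hydrogen: each has its two ring neighbours and one substituent. The chlorine stands on the benzene ring at the position next to the carbon attached to C4. The three fluorines all sit on the one carbon attached to C7. C9 bears O2 and its two ring neighbours and nothing else.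

Two bonds break, C1-C9 and C5-C9, and these are the two bonds that hold C9 in the ring. C9 and O2 leave as carbon monoxide: C9-O2 rises to a triple bond, drawn with a negative formal charge on C9 and a positive one on O2. The rest is an open chain of four carbons with no ring left. C1-C4 rises to a double bond, C7-C5 rises to a double bond, and C4-C7 drops to a single bond. C1 and C5 are now methylene ends, while C4 bears the ortho-chlorophenyl group and C7 the trifluoromethyl group.

Electronic energies in the gas phase, barriers from the reactant at its lowest located minimum; both levels on geometries from B3LYP-D3(BJ)/def2-SVP. From B3LYP-D3(BJ)/def2-SVP to ωB97M-V/def2-TZVP this step's barrier goes from 55.4 kcal/mol to 56.7 kcal/mol: by +1.3 kcal/mol. Its class, 378 steps computed alike, has a median of +2.5 kcal/mol for that change, with eight of ten from +1.2 kcal/mol to +3.4 kcal/mol: this step lies inside that span. What to allow for on a next step of this class computed alike: 1.3 kcal/mol around the barrier at B3LYP-D3(BJ)/def2-SVP with the class's median added, as in eight of ten or more of these steps. For this step the sum is 57.9 kcal/mol and the barrier at ωB97M-V/def2-TZVP 56.7 kcal/mol: 1.2 kcal/mol apart, within the allowance.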